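Which bonds change in the step `C/[CH:2]=[C:4](\O)[N:5](N)[CH:1]=O>>C[CH:2]([CH:1]=O)/[C:4](O)=[N:5]/N`, and how far does its barrier depend on the way it is computed? In `C/[CH:2]=[C:4](\O)[N:5](N)[CH:1]=O`, C4 carries a hydroxyl group and N5 and is joined by a double bond to C2, which carries a methyl group and one hydrogen. N5 carries, beside C4, an amino group and a formyl group, whose carbon is C1, so this nitrogen bears no hydrogen. The reactant is an open chain with no ring as drawn. Its class: steps of two public data sets, computed anew, in which bonds between the same elements form, break and change their order in the same pattern.

The two drawn structures differ in the place of the formyl group. Its carbon C1 keeps its oxygen and its hydrogen, and its one bond to the rest of the molecule changes partner. N5-C1 breaks and C1-C2 forms, so the formyl group leaves the nitrogen and ends up on C2, a carbon of the double bond. In the same step N5-C4 rises to a double bond and C4-C2 drops to a single bond. The atoms that take part are C1, C2, C4 and N5, and at the saddle point these reacting atoms form a ring of four atoms. The hydroxyl group, the amino group and the methyl group take no part in any of these changes: no hydrogen passes between atoms, and the bond between the two nitrogens stays as drawn. In `C[CH:2]([CH:1]=O)/[C:4](O)=[N:5]/N`, again an open chain, C2 is new as a carbon with four single bonds, to the methyl group, a hydrogen, the formyl group and C4, and N5 now bears the amino group and its double bond to C4.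

Geometries from B3LYP-D3(BJ)/def2-SVP; on them electronic energies in the gas phase, barriers from the minimum at the reactant end of the path. +0.2 kcal/mol: by so much this step's barrier moves from B3LYP/def2-SVP, 44.0 kcal/mol, to B3LYP-D3(BJ)/def2-SVP, 44.2 kcal/mol. For that change the class's median is -0.1 kcal/mol over 196 steps computed alike; eight of ten lie between -1.3 kcal/mol and +0.7 kcal/mol; this step lies inside that span. The class's median move, -0.1 kcal/mol, is small: what counts on a next step of this class computed alike is the allowance: the barrier at B3LYP/def2-SVP with the median added came within 1.2 kcal/mol of the barrier at B3LYP-D3(BJ)/def2-SVP in eight of ten or more of these steps. This step's own sum, 43.9 kcal/mol, misses its barrier at B3LYP-D3(BJ)/def2-SVP by 0.3 kcal/mol: within the allowance; with nothing added the two barriers lie 0.2 kcal/mol apart; this step is one of the 196 steps counted.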